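What sits on the reacting atoms of `C[c:3]1[n:2][cH:6][cH:8][n:11][n:7]1.C=CC[CH:10]=[CH2:9]>>C=CC[C@H:10]1[C@@:3]2(C)[N:2]=[CH:6][C@H:8]([N:11]=[N:7]2)[CH2:9]1`? In the azine `C[c:3]1[n:2][cH:6][cH:8][n:11][n:7]1`, C3 carries a methyl group and is bonded to the ring nitrogens N2 and N7. C6 and C8 each carry one hydrogen, and C8 is bonded to C6 and to the ring nitrogen N11. In `C=CC[CH:10]=[CH2:9]`, C9 is a methylene end with two hydrogens, and C10 carries one hydrogen and an allyl group.

The step drawn here, read from left to right, is a Diels-Alder reaction of an azine with an alkene.

Which ring atoms take up the alkene? C3 and C8 stand opposite each other in the six-membered ring, linked through N2 and C6 along one path and through N7 and N11 along the other. C3-C10 and C8-C9 are the two bonds that form. The ring carbon with the methyl group joins the alkene carbon with the allyl group, and the ring carbon with the hydrogen joins the methylene end.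

What becomes of the bonds already there? C10-C9 drops to a single bond. In the ring, C3-N2, C3-N7, C6-C8 and N11-C8 each drop to a single bond, while N2-C6 and N7-N11 each rise to a double bond. Neither molecule loses an atom.

What is new in the product `C=CC[C@@H:10]1[CH2:9][C@@H:8]2[CH:6]=[N:2][C@@:3]1(C)[N:7]=[N:11]2`? It is bicyclic, with C3 and C8 as bridgeheads joined by three bridges of two atoms each: the imine unit N2-C6, the azo unit N7-N11, and the saturated pair C10-C9. C3 now bears its methyl group, N2, N7 and C10. C8 bears its hydrogen, C6, N11 and C9. The double bond of the allyl group on C10 stands as drawn in `C=CCC=C`.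

Counted from the separated molecules: electronic energies, gas phase, geometries from B3LYP-D3(BJ)/def2-SVP throughout. This step's barrier is 27.2 kcal/mol at B3LYP/def2-SVP and 16.7 kcal/mol at B3LYP-D3(BJ)/def2-SVP: it moves by -10.5 kcal/mol. Among the 221 steps of its class computed alike the median move is -10.9 kcal/mol; between -12.2 kcal/mol and -9.5 kcal/mol lie eight of ten: this step lies inside that span. What to allow for on a next step of this class computed alike: 1.4 kcal/mol around the barrier at B3LYP/def2-SVP with the class's median added, as in eight of ten or more of these steps. Held against this step: the sum, 16.3 kcal/mol, lies 0.4 kcal/mol from the barrier at B3LYP-D3(BJ)/def2-SVP, 16.7 kcal/mol: inside the allowance.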